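In the step `[BH3-:8][NH3+:6].C[C@H](C1OCCO1)[CH:9]=[O:7]>>[BH2:8][NH2:6].C[C@H](C1OCCO1)[CH2:9][OH:7]`, two bonds have to form, H6-O7 and H8-C9, and two have to break, H6-N6 and B8-H8. The step drawn here, read from left to right, is a transfer of two hydrogens from an amine borane to a carbonyl group. On the left stands `[BH3-:8][NH3+:6]`, in which B8 and N6 are joined, with H8 on B8 and H6 on N6. Boron B8 carries a formal negative charge and nitrogen N6 a formal positive one. The partner is `C[C@H](C1OCCO1)[CH:9]=[O:7]`, whose aldehyde carbon C9 is doubly bonded to O7. The carbon next to the aldehyde group bears a methyl group and a five-membered ring with two oxygen atoms. None of the bonds to be made or broken lies in that ring. H8 has to pass from B8 to C9, and H6 from N6 to O7, so C9-O7 drops to a single bond. On the right stand `[BH2:8][NH2:6]`, with B8 and N6 still joined, and the alcohol `C[C@@H]([CH2:9][OH:7])C1OCCO1`, with the former H8 on C9 and the former H6 on O7.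

The drawing alone leaves open the height of the barrier and the place of the transition state. Unless something else is named, an energy here is an electronic energy at B3LYP-D3(BJ)/def2-SVP in the gas phase, and a barrier is counted from the complex of the two partners. The bond orders are of Wiberg's kind, in the IAO basis. Along the path the bonds change in one stage. Look at H6 and H8 and the four bonds that involve them: at 1% of the stretch of the path in which the bonds change the electronic energy at B3LYP-D3(BJ)/def2-SVP in the gas phase is 3.3 kcal/mol above the complex of the two partners, with H6-O7 at 1.88 Å (bond order 0.05), H8-C9 at 2.10 Å (0.05), H6-N6 at 1.03 Å (0.85), B8-H8 at 1.23 Å (0.91).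

Where does the transition state lie? The transition state comes at 48% of the stretch of the path in which the bonds change. How high does it stand? The calculation gives an 11.2 kcal/mol barrier in electronic energy above the complex of the two partners at B3LYP-D3(BJ)/def2-SVP in the gas phase. Beside it stands a 14.6 kcal/mol barrier in electronic energy above the complex of the two partners at ωB97M-V/def2-TZVP//B3LYP-D3(BJ)/def2-SVP in the gas phase. How far have the bond changes come at that saddle point? Judged by how far the bond changes have come at the transition state, 40% on average (under 40% early, over 60% late), the transition state is central; the per cent of the stretch says where it lies on the way, which is another measure. Of the two bonds that break, which has come further at the transition state? At the transition state, B8-H8 is further along than H6-N6. And how do the two bonds at H6 stand to one another there? At the transition state, H6-O7 and H6-N6 are about equally far along. And the two bonds at H8? At the transition state, B8-H8 and H8-C9 are about equally far along. Which of B8-H8 and H6-O7 has come further there? At the transition state, B8-H8 is further along than H6-O7.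

Look next at O7 and C9: at 75% of the stretch of the path in which the bonds change the electronic energy at B3LYP-D3(BJ)/def2-SVP in the gas phase is 3.2 kcal/mol below the complex of the two partners, with H6-O7 at 0.99 Å (bond order 0.73), H8-C9 at 1.12 Å (0.81), H6-N6 at 1.64 Å (0.15), B8-H8 at 1.68 Å (0.13). At 75% of that stretch the path is not yet at its end: the energy there lies 14.0 kcal/mol above the minimum at the product end of the path. For the step as drawn, the calculation returns a -17.2 kcal/mol reaction energy in electronic energy between the minima at the two ends of the path at B3LYP-D3(BJ)/def2-SVP in the gas phase.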